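A: Start with the groups on the reacting atoms in `COC[C@@H]1C[C@H:4]2[C:6](=O)[O:9][C@@H:1]1[CH:5]=[CH:2]2>>O=[C:6]=[O:9].COC[C@@H]1C[CH:4]=[CH:2][CH:5]=[CH:1]1`. C4 bears the carbonyl carbon C6 and C1 bears the ring oxygen O9, so a lactone bridge joins C1 and C4. C5 and C2 carry the alkene between them, with C5 next to C1 and C2 next to C4. The methoxymethyl group stands on the ring carbon next to C1, and a methylene links that carbon to C4.

B: Which bonds must change?

A: C4-C6 breaks and C1-O9 breaks. C6 and O9 leave as `O=[C:6]=[O:9]`, and the ring stays behind as `COC[C@H]1[CH:1]=[CH:5][CH:2]=[CH:4]C1`. O9-C6 rises to a double bond. In the ring, C4-C2 and C5-C1 each rise to a double bond, while C2-C5 drops to a single bond. The step drawn here, read from left to right, is a retro-Diels-Alder loss of carbon dioxide from the bicyclic adduct of a 2-pyrone and an alkene.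

B: What would a forecaster make of the barrier from the structures alone?

A: The forecaster reasoned that six electrons would move around a cyclic array. It expected the forming conjugated diene and the stable linear carbon dioxide to bring the barrier down from that of an all-carbon analogue. The forecaster judged that the remote methoxymethyl group should exert a small inductive effect.

B: And the overall energy?

A: The forecaster argued that the strong double bonds of carbon dioxide and the new conjugated diene should outweigh the loss of one carbon-carbon and one carbon-oxygen sigma bond. It expected the fragmentation to be clearly downhill in electronic energy.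

B: So how high is the saddle point?

A: The setting, unless another is named: electronic energy, ωB97M-V/def2-TZVP//B3LYP-D3(BJ)/def2-SVP, the gas phase, with a barrier measured from the reactant at its lowest located minimum. The calculation finds a barrier of 40.8 kcal/mol above the reactant at its lowest located minimum, in electronic energy at ωB97M-V/def2-TZVP//B3LYP-D3(BJ)/def2-SVP in the gas phase. The blind forecast of 32.0 kcal/mol for the barrier in electronic energy above the reactant at its lowest located minimum at ωB97M-V/def2-TZVP//B3LYP-D3(BJ)/def2-SVP in the gas phase came out 8.8 kcal/mol too low.

B: Take the other kinds of energy in turn. What comes with zero-point energy?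

A: That step gives a barrier of 38.3 kcal/mol above the reactant at its lowest located minimum, in electronic energy with zero-point energy at ωB97M-V/def2-TZVP//B3LYP-D3(BJ)/def2-SVP in the gas phase. Next comes a barrier of 38.7 kcal/mol above the reactant at its lowest located minimum, in enthalpy at ωB97M-V/def2-TZVP//B3LYP-D3(BJ)/def2-SVP in the gas phase.

B: And what is the free energy of activation?

A: It is the quantity that enters a rate expression. The harmonic treatment gives a barrier of 37.7 kcal/mol above the reactant at its lowest located minimum, in free energy (harmonic, 1 atm) at ωB97M-V/def2-TZVP//B3LYP-D3(BJ)/def2-SVP in the gas phase. The standard state brings a barrier of 37.7 kcal/mol above the reactant at its lowest located minimum, in free energy (harmonic, 1 M) at ωB97M-V/def2-TZVP//B3LYP-D3(BJ)/def2-SVP in the gas phase.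

B: And the low modes?

A: Here the calculation has a barrier of 37.9 kcal/mol above the reactant at its lowest located minimum, in free energy (low modes after Grimme, 1 atm) at ωB97M-V/def2-TZVP//B3LYP-D3(BJ)/def2-SVP in the gas phase. The standard state then gives a barrier of 37.9 kcal/mol above the reactant at its lowest located minimum, in free energy (low modes after Grimme, 1 M) at ωB97M-V/def2-TZVP//B3LYP-D3(BJ)/def2-SVP in the gas phase.

B: Does the count depend on where it starts?

A: A second starting point brings a barrier of 38.7 kcal/mol above the minimum at the reactant end of the path, in electronic energy at ωB97M-V/def2-TZVP//B3LYP-D3(BJ)/def2-SVP in the gas phase.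

B: Where does the step lead?

A: The separate molecules give a -1.1 kcal/mol reaction energy between the separate, relaxed molecules of the two sides, in electronic energy at ωB97M-V/def2-TZVP//B3LYP-D3(BJ)/def2-SVP in the gas phase. The blind forecast of -16.0 kcal/mol for the reaction energy in electronic energy between the separate, relaxed molecules of the two sides at ωB97M-V/def2-TZVP//B3LYP-D3(BJ)/def2-SVP in the gas phase came out 14.9 kcal/mol too low. The path ends show a -5.0 kcal/mol reaction energy between the minima at the two ends of the path, in electronic energy at ωB97M-V/def2-TZVP//B3LYP-D3(BJ)/def2-SVP in the gas phase. The same ends show a -7.9 kcal/mol reaction energy between the minima at the two ends of the path, in electronic energy at B3LYP-D3(BJ)/def2-SVP in the gas phase.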